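In `Fc1ccc([C:1]#[N+:2][CH2-:5])cc1.C1[CH:4]=[CH:7]1>>Fc1ccc([C:1]2=[N:2][CH2:5][C@H:7]3C[C@@H:4]23)cc1`, two bonds have to be made, C1-C4 and C5-C7, and no drawn bond has to break. C4-C7 drops to a single bond. The fluorinated partner is a chain of three heavy atoms. C1 carries the benzene ring, whose fluorine stands para to it; N2 stands in the middle, with a triple bond drawn to C1 and a single bond drawn to C5; C5 is a methylene end. The formal charges are plus on N2 and minus on C5. The other partner is cyclopropene: C4 and C7 are its two alkene carbons, each with one hydrogen, and the third ring atom is a methylene carbon.

Which atoms receive the new bonds? The two ends of the chain are C1 and C5. As drawn, C1 has two neighbours and C5 has three, and each takes one further neighbour from the alkene. C1 binds C4, and C5 binds C7. The atoms C1, N2, C5, C7 and C4 then make up a five-membered ring, and the three-membered ring survives with its C4-C7 edge shared between the two rings. In the product, N2 has a double bond to C1 and a single bond to C5, and neither atom bears a formal charge. Every hydrogen stays on its carbon, and the fluorine stays on the benzene ring. The whole change, from the two partners to the fused pair of rings, is one step. How high is the barrier of that step?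

No structure was relaxed in a solvent: each number there rests on single points at the gas-phase geometries and is set against the gas phase; energies are electronic, at B3LYP-D3(BJ)/def2-SVP, the barrier counted from the complex of the two partners; 0.5 kcal/mol or less counts as about the same. The calculation finds for this addition a barrier of 3.0 kcal/mol in the gas phase. For acetonitrile, the conductor-like model raises the barrier by 0.5 kcal/mol; SMD raises it by 0.8 kcal/mol: the first counts as about the same as in the gas phase. For toluene, the conductor-like model raises the barrier by 0.3 kcal/mol; SMD raises it by 0.6 kcal/mol: the first counts as about the same as in the gas phase. Between the two solvents in the conductor-like model the barrier differs by 0.2 kcal/mol, which counts as about the same. Charges are IAO charges. As drawn, the labelled atoms are C1, N2 and C5 of the chain and C4 and C7 of the cyclopropene; C1-C4 and C5-C7 form, C4-C7 drops to a single bond, and C5-N2 is drawn single on both sides. The labelled atoms bear about as much charge, whatever its sign, at the transition state as at the reactant end of the path. In every 100 steps computed alike whose labelled atoms bear about as much charge, signs aside, at the transition state, acetonitrile in the conductor-like model lowers the barrier in 48, raises it in 17 and leaves it about the same in 35: this step belongs to the 35 with about the same barrier; in SMD acetonitrile raises this step's barrier.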